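Consider the propanoyl member, `C[C:5]#[N+:6][CH2-:9].CCC(=O)[C:3](C)=[CH2:8]>>CCC(=O)[C@@:3]1(C)[CH2:9][N:6]=[C:5](C)[CH2:8]1`, beside the phenoxy member, `C[C:5]#[N+:6][CH2-:9].C[C:3](Oc1ccccc1)=[CH2:8]>>C[C:5]1=[N:6][CH2:9][C@:3](C)(Oc2ccccc2)[CH2:8]1`. Both start from the same partner, `[CH2-:9][N+:6]#[C:5]C`, and each joins it to a substituted alkene: `[CH2:8]=[C:3](C)C(=O)CC` in the one case, `[CH2:8]=[C:3](C)Oc1ccccc1` in the other. In the partner, C9 bears the formal negative charge and N6 the formal positive charge, while C5 is triply bonded to N6 and carries a methyl group. In the alkene, C8 is a terminal methylene carbon doubly bonded to C3, and C3 carries a methyl group and the group that varies. Two bonds form as drawn, C5-C8 and C9-C3, while C8-C3 drops to a single bond and C5-N6 to a double bond. The products, `CCC(=O)[C@@:3]1(C)[CH2:9][N:6]=[C:5](C)[CH2:8]1` and `C[C:5]1=[N:6][CH2:9][C@:3](C)(Oc2ccccc2)[CH2:8]1`, each contain a five-membered ring. That ring runs through C5, N6, C9, C3 and C8. In every product C3 is a ring carbon with no hydrogen, bonded to C8, C9, the methyl group and the varied group.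

Three further members use the same partner and change the alkene at the same place: the dimethoxymethyl member with `[CH2:8]=[C:3](C)C(OC)OC`, the cyclobutyl member with `[CH2:8]=[C:3](C)C1CCC1` and the (methoxycarbonyl)methyl member with `[CH2:8]=[C:3](C)CC(=O)OC`. The varied group stands on C3 in all five, directly on the atom that takes up C9. C8, the atom that takes up C5, is a methylene carbon throughout. The drawn structures allow the members to be sorted by the atom that links the group to C3. In four members this atom is a carbon, and in the phenoxy member it is an oxygen, which joins C3 to a phenyl ring. Among the four, the link atom differs in what it carries. In the propanoyl member it is a carbonyl carbon, which places a carbon-oxygen double bond right beside the double bond C8-C3. In the dimethoxymethyl member it bears two methoxy groups and one hydrogen. In the cyclobutyl member it belongs to a four-membered ring, and this group holds carbon and hydrogen alone. In the (methoxycarbonyl)methyl member it is a methylene carbon, which stands between C3 and the ester group. A carbonyl group is therefore present in two members, though at different distances from the alkene.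

How high is the climb to the transition state in each member, and which other quantity changes along with it? The setting, unless another is named: electronic energy, ωB97M-V/def2-TZVP//B3LYP-D3(BJ)/def2-SVP, the gas phase, with a barrier measured from the separated molecules. In rising order of the barrier in electronic energy above the separated molecules at ωB97M-V/def2-TZVP//B3LYP-D3(BJ)/def2-SVP in the gas phase: the propanoyl member, 1.1 kcal/mol; the dimethoxymethyl member, 6.5 kcal/mol; the (methoxycarbonyl)methyl member, 8.2 kcal/mol; the cyclobutyl member, 9.4 kcal/mol; the phenoxy member, 11.0 kcal/mol. The series covers a range of 9.9 kcal/mol between the lowest and the highest value of the barrier in electronic energy above the separated molecules at ωB97M-V/def2-TZVP//B3LYP-D3(BJ)/def2-SVP in the gas phase in the series.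

Now the reaction energies, one member at a time. For the ring closure the calculation gives a reaction energy of -78.2 kcal/mol in electronic energy between the separate, relaxed molecules of the two sides at ωB97M-V/def2-TZVP//B3LYP-D3(BJ)/def2-SVP in the gas phase for the dimethoxymethyl member. Next stands a reaction energy of -77.2 kcal/mol in electronic energy between the separate, relaxed molecules of the two sides at ωB97M-V/def2-TZVP//B3LYP-D3(BJ)/def2-SVP in the gas phase for the cyclobutyl member. Beside it comes a reaction energy of -79.8 kcal/mol in electronic energy between the separate, relaxed molecules of the two sides at ωB97M-V/def2-TZVP//B3LYP-D3(BJ)/def2-SVP in the gas phase for the (methoxycarbonyl)methyl member. Then there is a reaction energy of -74.4 kcal/mol in electronic energy between the separate, relaxed molecules of the two sides at ωB97M-V/def2-TZVP//B3LYP-D3(BJ)/def2-SVP in the gas phase for the phenoxy member. The remaining alkene brings a reaction energy of -76.4 kcal/mol in electronic energy between the separate, relaxed molecules of the two sides at ωB97M-V/def2-TZVP//B3LYP-D3(BJ)/def2-SVP in the gas phase for the propanoyl member. Does the reaction energy go along with the barrier here?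

Among the five members, in five of the eight pairs that differ in both, the lower barrier in electronic energy above the separated molecules at ωB97M-V/def2-TZVP//B3LYP-D3(BJ)/def2-SVP in the gas phase goes with the lower reaction energy between the separate, relaxed molecules of the two sides, in the other three with the higher: the two do not go one way together; in two further pairs the barrier differs though the reaction energy does not.

The next quantity is a distance at the saddle point, the gap across which C5 reaches C8. The optimised structures have C5-C8 measuring 2.39 Å at the transition state of the dimethoxymethyl member, C5-C8 measuring 2.41 Å at the transition state of the cyclobutyl member and C5-C8 measuring 2.41 Å at the transition state of the (methoxycarbonyl)methyl member. Beside these stand C5-C8 measuring 2.39 Å at the transition state of the phenoxy member and C5-C8 measuring 2.36 Å at the transition state of the propanoyl member.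

A distance says nothing directly about the electrons shared across a new bond, and for that the bond orders come in. The bond orders are of Wiberg's kind, in the IAO basis, at B3LYP-D3(BJ)/def2-SVP. Where on the path does the saddle point lie? The transition state is early in all five members. How far has each new bond come there? At the methylene carbon, C5-C8 has made 24% of its change in bond order at the transition state of the dimethoxymethyl member, C5-C8 has made 24% of its change in bond order at the transition state of the cyclobutyl member, and C5-C8 has made 24% of its change in bond order at the transition state of the (methoxycarbonyl)methyl member. For the remaining two alkenes, C5-C8 has made 25% of its change in bond order at the transition state of the phenoxy member, and C5-C8 has made 25% of its change in bond order at the transition state of the propanoyl member.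

The other new bond closes on C3, the carbon that bears the varied group. For this bond the calculation lists the members in rising order of the share of its change in bond order that C9-C3 has made at the transition state: the propanoyl member, 14%; the dimethoxymethyl member, 21%, and the (methoxycarbonyl)methyl member, 22%, and the cyclobutyl member, 23%, and the phenoxy member, 24%, about the same. What does this mean for the pair of bonds within one member? C5-C8 and C9-C3 are about equally far along at the transition state of the phenoxy member, and C5-C8 and C9-C3 are about equally far along at the transition state of the dimethoxymethyl member. C5-C8 and C9-C3 are about equally far along at the transition state of the cyclobutyl member, and C5-C8 and C9-C3 are about equally far along at the transition state of the (methoxycarbonyl)methyl member. For the alkene with the carbonyl carbon on C3, the two forming bonds have made 20% of their change in bond order on average at the transition state of the propanoyl member.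

How evenly do the two bonds change across the five members? In rising order of the synchronicity at the transition state: the propanoyl member, 0.74; the dimethoxymethyl member, 0.93, and the (methoxycarbonyl)methyl member, 0.96, and the cyclobutyl member, 0.97, and the phenoxy member, 0.97, about the same.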